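The bonds to be made and broken stand in the labelled reaction `[C:2](=[O:7])(N(c1ccccc1)[C@@H]1OC[C@@H](O)[C@@H](O)[C@@H]1O)[O:4][C:9]([CH3:6])(C)C>>[C:9](C)(C)=[CH2:6].O[C@@H]1[C@@H](OC[C@H]([C@H]1O)O)N(c1ccccc1)[C:2]([OH:7])=[O:4]`. O7-H6 forms, C9-O4 breaks and C6-H6 breaks. In kind, the step is a loss of isobutene from a tert-butyl carbamate.

How are these atoms linked in the reactant? H6 sits on C6, one of the three methyl carbons on C9. C9 is bonded to O4, O4 to C2, and C2 carries O7 through a double bond. The atoms of the three changing bonds lie in one chain: H6, C6, C9, O4, C2, O7.

What else changes in the drawn bonds? C2-O7 turns into a single bond, O4-C2 rises to a double bond, and C9-C6 becomes double. In the product, O7 carries the former H6 and O4 is the doubly bonded oxygen on C2.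

Which groups stand next to the reacting atoms? C9 bears two further methyl groups, and both stay on it in the product. On C2 sits a nitrogen. That nitrogen carries a phenyl ring and a six-membered ring with one ring oxygen and three hydroxyl groups. None of the bonds of the nitrogen is drawn as changing.

How long are the changing bonds? The two bonds that break have C9-O4 at 1.47 Å at the reactant end of the path and C6-H6 at 1.09 Å at the path's start. The bond that forms has O7-H6 measuring 0.98 Å at the product end. The saddle point shows lengths of 1.39 Å for O7-H6 and 2.21 Å for C9-O4 and 1.26 Å for C6-H6 in the transition structure.

In what follows, GFN2-xTB provided the Wiberg bond orders. How is the bonding of H6 shared between C6 and O7 at the saddle point? Around H6 the calculation gives C6-H6 with a bond order of 0.53 in the transition state and O7-H6 with a bond order of 0.29. And the bond between C9 and O4? The optimised structure has C9-O4 with a bond order of 0.18. What of the bonds whose drawn order changes? The carbamate carbon has C2-O7 with a bond order of 1.28 and O4-C2 with a bond order of 1.47. On the tert-butyl side stands C9-C6 with a bond order of 1.37.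

Now the energies: the scale is gas-phase electronic energy, from the starting minimum. OrbMol v2 (a neural network potential) yielded both geometries and energies. The potential stands in for ωB97M-V in def2-TZVPD. A small network taught on like steps at the potential's target DFT level adjusted the electronic energies and left the geometries unchanged. How high is the barrier? The calculation yields a 42.2 kcal/mol barrier. And where do the products lie? For this step the computed value is a reaction energy of 14.4 kcal/mol from one end of the path to the other, the products staying together as one complex. A single initial conformer stands behind the barrier. Zero-point energy is missing from the electronic energies, while a hydrogen moves in this step. A hydrogen bond that is not drawn joins a hydroxyl hydrogen to O7 at all three points.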